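The groups at the reacting atoms can be read directly from the reaction as drawn: `C[CH:5](O)[NH:2][C:3](C)(N)[CH3:1]>>C/[C:5](O)=[NH+:2]\[C-:3](C)N.[CH4:1]`. A class means here the same pattern of bonds that form, break or change their order, between the same elements; its members are steps of two public data sets, computed anew. The reactant is one open-chain molecule built around a nitrogen, N2, which carries one hydrogen of its own and links two carbons. On one side stands C5, which bears a hydroxyl group, a methyl group and the hydrogen H5. On the other side stands C3, a carbon with four substituents other than hydrogen: the nitrogen N2, an amino group, the methyl carbon C1 and a second methyl group. The molecule has no ring. The atoms that take part lie along this chain: H5 on C5, then N2, then C3, with C1 at the end. H5 and C1 start on different carbons, with N2 and C3 between H5 and C1. In this step C5-H5 breaks, C3-C1 breaks, and C1-H5 forms as the new bond, which makes two bonds lost and one gained. C3-N2 is drawn as a single bond on both sides of the reaction. The hydroxyl group, the amino group and the second methyl group keep their places on their carbons. Two species result. One is methane, made up of C1, its three hydrogens and H5. In the other, C5 bears a double bond to N2 beside its hydroxyl and methyl groups, N2 keeps its hydrogen and carries a formal positive charge, and C3 carries a formal negative charge, with three substituents: N2, the amino group and the second methyl group.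

Barriers from the minimum at the reactant end of the path, in electronic energy, in the gas phase, on geometries optimised at B3LYP-D3(BJ)/def2-SVP. -0.2 kcal/mol: by so much this step's barrier moves from B3LYP/def2-SVP, 69.7 kcal/mol, to B3LYP-D3(BJ)/def2-SVP, 69.5 kcal/mol. The 79 steps of its class computed alike show -0.2 kcal/mol in the median for that change, eight of ten between -0.6 kcal/mol and +0.7 kcal/mol: this step lies inside that span. The class's median move, -0.2 kcal/mol, is small: what counts on a next step of this class computed alike is the allowance: the barrier at B3LYP/def2-SVP with the median added came within 0.9 kcal/mol of the barrier at B3LYP-D3(BJ)/def2-SVP in eight of ten or more of these steps. For this step the sum is 69.5 kcal/mol and the barrier at B3LYP-D3(BJ)/def2-SVP 69.5 kcal/mol: 0.0 kcal/mol apart, within the allowance; without the median added the miss is 0.2 kcal/mol; this step is one of the 79 steps counted. On the same geometries the more reliable ωB97M-V/def2-TZVP gives this step a barrier of 79.1 kcal/mol.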